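The question is how high the barrier is and where the transition state lies for the step `C[Si](C)(C)[C@@H:9]1[C:5](=O)[CH:3]=[C:7]1c1ccccn1>>C[Si](C)(C)/[CH:9]=[C:7](\c1ccccn1)[CH:3]=[C:5]=O`.

The trimethylsilyl group sits on C9, which also carries one hydrogen, and C9 is bonded to the carbonyl carbon C5. The pyridyl ring sits on C7, and C7 is joined by a double bond to C3, which carries one hydrogen and is bonded to C5. The reactant holds a four-membered ring.

The step drawn here, read from left to right, is an electrocyclic ring opening of a cyclobutenone to a vinylketene.

As drawn, C5-C9 breaks. C5-C3 rises to a double bond, C7-C9 rises to a double bond, and C3-C7 drops to a single bond. The oxygen stays on C5, which becomes the middle carbon of the ketene unit, and the trimethylsilyl group stays on C9.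

The forecaster reasoned that the breaking bond and the ring double bond should shift their electrons in one synchronous reorganisation, so it expected a profile with one maximum and no intermediate. The forecaster thought that opening the four-membered ring would drive the step along the whole path. The forecaster argued that the silyl group should help at C9 and that the pyridyl ring should conjugate with the new double bonds at C7. It expected a barrier somewhat below that of the unsubstituted ring. With its extended conjugation the opened chain should lie near the reactant in energy, so the transition state should stand roughly midway along the path.

Now the calculation. Barriers are counted from the minimum at the reactant end of the path; unless something else is named they are given in electronic energy, in the gas phase, at B3LYP-D3(BJ)/def2-SVP. By bond order is meant the Wiberg bond order in the IAO basis.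

Where does the transition state lie? The transition state lies at 55% of the stretch of the path in which the bonds change. The bond to read is C5-C9. 55% into the stretch of the path in which the bonds change, the electronic energy at B3LYP-D3(BJ)/def2-SVP in the gas phase stands at 24.8 kcal/mol above the minimum at the reactant end of the path; C5-C9 is 2.11 Å long (bond order 0.43).

How high is that climb? The climb comes out as a barrier of 24.8 kcal/mol in electronic energy above the minimum at the reactant end of the path at B3LYP-D3(BJ)/def2-SVP in the gas phase. Beside it stands a barrier of 28.0 kcal/mol in electronic energy above the minimum at the reactant end of the path at ωB97M-V/def2-TZVP//B3LYP-D3(BJ)/def2-SVP in the gas phase. For the height, the blind forecast of 26.0 kcal/mol for the barrier in electronic energy above the minimum at the reactant end of the path at B3LYP-D3(BJ)/def2-SVP in the gas phase was 1.2 kcal/mol too high, which counts as a hit.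

C5-C9 is half changed at 51% of the stretch of the path in which the bonds change. Concerning the place of the saddle point, the blind forecast that the transition state would be central holds: judged by how far the bond changes have come, the transition state is central.

Then back to C5-C9. 97% into the stretch of the path in which the bonds change, the electronic energy at B3LYP-D3(BJ)/def2-SVP in the gas phase stands at 15.0 kcal/mol above the minimum at the reactant end of the path; C5-C9 is 2.49 Å long (bond order 0.10). At 97% of that stretch the path is not yet at its end: the energy there lies 13.6 kcal/mol above the minimum at the product end of the path. The step has a 1.4 kcal/mol reaction energy in electronic energy between the minima at the two ends of the path at B3LYP-D3(BJ)/def2-SVP in the gas phase. The blind forecast that the path would run in one stage holds: the path runs in one stage.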